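In `COC/[C:9](=[N:1]\C)[C:8](C)=[N+:2]=[N-:6]>>COC[c:9]1[n:1](C)[n:6][n:2][c:8]1C`, N1-N6 forms, N1-C9 and C8-N2 drop to single bonds and C9-C8 rises to a double bond. As drawn, from left to right, this step is a ring closure of an alpha-diazoimine to a 1,2,3-triazole. The reactant `C/[N:1]=[C:9](\COC)[C:8](C)=[N+:2]=[N-:6]` is an open chain built on two carbons, C9 and C8, joined by a single bond. C9 carries a methoxymethyl group and is double-bonded to the imine nitrogen N1, which bears a methyl group. C8 carries a methyl group and is double-bonded to N2 of the diazo group. That group is drawn with a formal positive charge on the inner nitrogen N2 and a formal negative charge on the terminal nitrogen N6. N1 and N6 stand at the two ends of the five-atom chain N1, C9, C8, N2, N6. The product `COC[c:9]1[c:8](C)[n:2][n:6][n:1]1C` is a five-membered ring of three adjacent nitrogens and two carbons, drawn with no formal charges, in which N1 bears its methyl group and the new bond to N6.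

The geometries come from B3LYP-D3(BJ)/def2-SVP; the barriers, electronic energies in the gas phase, count from the reactant at its lowest located minimum. At B3LYP/def2-SVP this step's barrier is 7.5 kcal/mol, at B3LYP-D3(BJ)/def2-SVP 7.2 kcal/mol: a move by -0.3 kcal/mol. Its class, 80 steps computed alike, has a median of -0.6 kcal/mol for that change, with eight of ten from -1.1 kcal/mol to +0.1 kcal/mol: this step lies inside that span. Here the allowance outweighs the class's median move, -0.6 kcal/mol; what carries over to a next step computed alike is the barrier at B3LYP/def2-SVP plus the class's median, with an allowance of 0.7 kcal/mol, as an estimate of the barrier at B3LYP-D3(BJ)/def2-SVP: the sum lay that near in eight of ten or more of the steps counted. If nothing is added, this step's barrier at B3LYP/def2-SVP is 0.3 kcal/mol off the one at B3LYP-D3(BJ)/def2-SVP; the class's median added gives a sum of 6.9 kcal/mol, 0.3 kcal/mol away: within the allowance. This step belongs to the 80 steps counted.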